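The drawn reaction `C[N+:1](=[CH2:5])[N-:3]C(=O)C(F)(F)F.CN(C)[CH:7]=[CH2:2]>>CN(C)[C@H:7]1[CH2:5][N:1](C)[N:3](C(=O)C(F)(F)F)[CH2:2]1` carries a methyl group on N1, a trifluoroacetyl group on N3 and a dimethylamino group on C7. As drawn, from left to right, this step is a 1,3-dipolar cycloaddition of an azomethine imine to an alkene. The dipole is an open chain of three atoms, C5, N1 and N3: C5 is a methylene carbon joined to N1 by a double bond, N1 bears the formal positive charge, and N3, joined to N1 by a single bond, bears the formal negative charge. The acyl carbon on N3 holds a carbonyl oxygen and the trifluoromethyl group. In the alkene, C7 holds one hydrogen beside its nitrogen substituent, and C2 is a methylene end with two hydrogens. The product side holds one neutral molecule, with no formal charge on either ring nitrogen. Two bonds form: C5-C7 joins the methylene carbon of the dipole to the substituted alkene carbon, and N3-C2 joins the acylated nitrogen to the methylene end of the alkene. On the product side C5-N1 drops to a single bond, and C7-C2 drops to a single bond. The product is a saturated ring of five atoms, with its two nitrogens adjacent. C7, bound in the product to C5, C2, the dimethylamino nitrogen and one hydrogen, is a stereocentre, drawn in one configuration. A reaction energy is the difference between the separate, relaxed molecules of the two sides; the energies are electronic, in the gas phase; only the level of the energy changes: the geometries are those of B3LYP-D3(BJ)/def2-SVP. At B3LYP/def2-SVP this step's reaction energy is -29.0 kcal/mol; at B3LYP-D3(BJ)/def2-SVP it is -37.6 kcal/mol, a shift of -8.6 kcal/mol. For this class (238 counted steps), the same change of level shifts the reaction energy by -8.8 kcal/mol in the median, by -10.7 kcal/mol to -7.3 kcal/mol in eight of ten; among those counted, this step lies inside that span. For a further step in this class, take 8.8 kcal/mol off the value at B3LYP/def2-SVP, and the result estimates its reaction energy at B3LYP-D3(BJ)/def2-SVP; the margin is 1.9 kcal/mol (how far the span above reaches from its median); the margin tells how well the one level can stand in for the other in this class, not how accurate either is. For this step the rule yields -29.0 kcal/mol less 8.8 kcal/mol, that is -37.8 kcal/mol; the value computed at B3LYP-D3(BJ)/def2-SVP is -37.6 kcal/mol; 0.2 kcal/mol apart, inside the margin.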